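`c1c(-c2csc(-c3cncc(NC(=O)[C@@H]4CC[N:9](C4)CCC[CH2:2][Br:6])c3)c2)cncc1`

N9 sits in a saturated ring and carries a chain of four carbons, and the terminal carbon of that chain, C2, bears Br6: `c1c(-c2csc(-c3cncc(NC(=O)[C@@H]4CC[N:9](C4)CCC[CH2:2][Br:6])c3)c2)cncc1>>c1(cc(-c2cc(cs2)-c2cccnc2)cnc1)NC([C@H]1C[N+:9]2(CCC[CH2:2]2)CC1)=O.[Br-:6]`. An amide group stands on a ring carbon one atom removed from N9. The step is a ring closure in which an amine displaces bromide from its own chain. Two bonds change: N9-C2 forms and C2-Br6 breaks. On the right of the arrow, N9 carries a formal positive charge and Br6 is an anion.

How high should the barrier be, and what should the transition state look like? The forecaster reasoned that turning a neutral molecule into a cation and an anion would be the main expense. The forecaster argued that the tether would repay part of that expense, and that a bent approach of N9 to C2 should add some back. The forecaster judged C2 open to attack and N9 fairly basic. The forecaster expected a late transition state, with C2-Br6 stretched and N9-C2 fairly advanced. The forecaster pictured the departing bromide held only by electrostatic attraction.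

Which lengths frame the two changing bonds? As reference values, the computation yields C2-Br6 of length 1.95 Å at the path's start and an N9-C2 distance of 1.50 Å in the path's last minimum. The optimised structure between them has lengths of 2.00 Å for N9-C2 and 2.49 Å for C2-Br6 in the transition structure. The forecast of 2.05 Å for N9-C2 lay 0.05 Å too long. The forecast of 2.52 Å for C2-Br6 was 0.03 Å too long.

Now the bonding at the transition state. GFN2-xTB gave the bond orders, of Wiberg's kind. The calculation returns an N9-C2 bond order of 0.34 at the saddle and a C2-Br6 bond order of 0.55.

How high is the climb? The energies and geometries stem from OrbMol v2, a neural network potential. The measure is gas-phase free energy (low modes after Grimme, 1 atm and 298 K), from the starting minimum, unless said otherwise. This ring closure faces a 24.9 kcal/mol barrier. The blind guess of 22.0 kcal/mol for the barrier turned out 2.9 kcal/mol too low. The path was traced from a single starting conformer.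

Where does the step finish? Its balance is a -6.1 kcal/mol reaction energy between the two end minima, where the products remain together as an ion pair. The potential imitates ωB97M-V with def2-TZVPD.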